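The question is how high the barrier of the step `CC(=O)N/[CH:4]=[CH:6]/[CH:7]=[CH:3]/COC[CH:2]=[CH2:5]>>CC(=O)N[C@@H:4]1[CH2:5][C@@H:2]2COC[C@@H:3]2[CH:7]=[CH:6]1` stands and how its bonds change along the path.

C4 carries the nitrogen of the acetamido group and is joined to C6 by a double bond. C3 is joined to C7 by a double bond and carries the methylene group that starts the ether chain. C6 and C7 stand between these two atoms and are joined by a single bond. At the far end of the ether chain sits the vinyl group, with C2 as its inner carbon and C5 as its methylene end. Two bonds form, C3-C2 and C4-C5. C3-C7, C6-C4 and C2-C5 each drop to a single bond, and C7-C6 rises to a double bond. The product `CC(=O)N[C@H]1C=C[C@H]2COC[C@H]2C1` holds a six-membered ring of carbon atoms fused to a five-membered ring that contains the oxygen.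

As drawn, from left to right, this step is an intramolecular Diels-Alder reaction.

By bond order is meant the Wiberg bond order in the IAO basis, by charge the IAO charge.

The forecaster reasoned that the acetamido nitrogen would raise the diene energy. The forecaster judged that the plain vinyl group would bring no acceptor and that the tether would have to hold the partners together. From the structures one would therefore expect a barrier in the range of a tethered reaction with no electronic assistance. The forecaster argued that C3-C2 would change before C4-C5, since the short tether would enforce that bond and C3 would be the richer end of the diene. It expected a single passage with no intermediate, since one donor without an acceptor would give too little polarization. The transition state should be central, with both new bonds partly made.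

The setting, unless another is named: electronic energy, B3LYP-D3(BJ)/def2-SVP, the gas phase, with a barrier measured from the minimum at the reactant end of the path.

The atoms to watch are C3, C2, C4 and C5. At 3% of the stretch of the path in which the bonds change, the electronic energy at B3LYP-D3(BJ)/def2-SVP in the gas phase is 7.5 kcal/mol above the minimum at the reactant end of the path, with C3-C2 at 2.64 Å (bond order 0.06), C4-C5 at 2.65 Å (0.07).

Where does the transition state lie? The transition state comes at 46% of the stretch of the path in which the bonds change. The blind forecast that the transition state would be central does not hold: the two forming bonds have made 37% of their change in bond order at the transition state, on average: by that measure (under 40% early, over 60% late) it is early; where it lies on the way, in per cent of the stretch, is another measure.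

How high is the barrier? The calculation gives a 21.2 kcal/mol barrier in electronic energy above the minimum at the reactant end of the path at ωB97M-V/def2-TZVP//B3LYP-D3(BJ)/def2-SVP in the gas phase. The path itself has a 17.4 kcal/mol barrier in electronic energy above the minimum at the reactant end of the path at B3LYP-D3(BJ)/def2-SVP in the gas phase. The blind forecast of 23.0 kcal/mol for the barrier in electronic energy above the minimum at the reactant end of the path at B3LYP-D3(BJ)/def2-SVP in the gas phase was 5.6 kcal/mol too high.

Do C3-C2 and C4-C5 change together or one after the other? The blind forecast that C3-C2 would change before C4-C5 along the path does not hold: along the path C3-C2 and C4-C5 change together. C3-C2 has made half of its change by 54% of the stretch of the path in which the bonds change; C4-C5 has made half of its change by 55% of that stretch.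

The blind forecast that the path would run in one stage holds: the path has a single stage.

The next point to read is again on C3-C2 and C4-C5. At 75% of the stretch of the path in which the bonds change, the electronic energy at B3LYP-D3(BJ)/def2-SVP in the gas phase is 2.1 kcal/mol above the minimum at the reactant end of the path, with C3-C2 at 1.89 Å (bond order 0.78), C4-C5 at 1.91 Å (0.77).

From the point at 75% of that stretch the energy has 36.0 kcal/mol yet to fall to the minimum at the product end of the path. For the whole step the calculation finds a reaction energy that comes to -33.9 kcal/mol in electronic energy between the minima at the two ends of the path at B3LYP-D3(BJ)/def2-SVP in the gas phase.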